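`O=C(C(F)(F)F)/[CH:2]=[S+:4]/[O-:5].COC(=O)C[C:1]#[CH:3]`

One change only: the group on C1. In one member C1 bears a (methoxycarbonyl)methyl group, in the other a trifluoromethyl group, and all else is identical. Drawn out, the (methoxycarbonyl)methyl member is `O=C(C(F)(F)F)/[CH:2]=[S+:4]/[O-:5].COC(=O)C[C:1]#[CH:3]>>COC(=O)C[C:1]1=[CH:3][C@H:2](C(=O)C(F)(F)F)[S:4][O:5]1`, and the trifluoromethyl member is `O=C(C(F)(F)F)/[CH:2]=[S+:4]/[O-:5].FC(F)(F)[C:1]#[CH:3]>>O=C(C(F)(F)F)[C@@H:2]1[S:4][O:5][C:1](C(F)(F)F)=[CH:3]1`.

The shared partner is `O=C(C(F)(F)F)/[CH:2]=[S+:4]/[O-:5]`. C2 is double-bonded to S4, S4 carries the formal plus charge and O5 the formal minus, and C2 also holds a carbonyl group with a trifluoromethyl group of its own. Note to self: that one stays the same in both members, so keep it apart from the varied group. The other partner has the triple bond between C1 and C3, with hydrogen on C3. Two bonds form, C2-C3 and O5-C1, and C2-S4 drops to a single bond. The product ring as drawn has five atoms: C1, C3, C2, S4 and O5, with C1 and C3 left double-bonded. The varied group stands right on an atom that gains a bond, and C3, the atom next to it, gains the other one.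

What does the swap do to the barrier? How do the two new bonds respond at the transition state? What happens to the charges on the four atoms that take part in them?

Energies now. Here the level is ωB97M-V/def2-TZVP//B3LYP-D3(BJ)/def2-SVP in the gas phase, energies are told in electronic energy and a barrier is measured from the separated molecules, save where something else is named. For the swap itself, going from the (methoxycarbonyl)methyl member to the trifluoromethyl member raises the barrier in electronic energy above the separated molecules at ωB97M-V/def2-TZVP//B3LYP-D3(BJ)/def2-SVP in the gas phase by 1.8 kcal/mol, from 19.7 kcal/mol to 21.5 kcal/mol.

On to the two transition states. The charges are IAO charges and the bond orders are of Wiberg's kind, in the IAO basis, at B3LYP-D3(BJ)/def2-SVP. The transition state is early in both members.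

The group stands on C1. The bond to look at now is O5-C1. O5-C1 at the transition state of the trifluoromethyl member, 2.07 Å, is shorter than that bond at the transition state of the (methoxycarbonyl)methyl member, 2.19 Å. Then C2-C3, the new bond at the neighbour of C1. C2-C3 at the transition state of the trifluoromethyl member, 2.25 Å, is longer than that bond at the transition state of the (methoxycarbonyl)methyl member, 2.16 Å.

Charges next, beginning at the atom that bears the group. The charge on C1 at the transition state of the (methoxycarbonyl)methyl member, 0.08 e, is more positive than that at the transition state of the trifluoromethyl member, -0.01 e. Its neighbour comes next: the charge on C3 at the transition state of the trifluoromethyl member, -0.18 e, is more positive than that at the transition state of the (methoxycarbonyl)methyl member, -0.22 e. For the incoming oxygen, the charge on O5 at the transition state of the trifluoromethyl member, -0.63 e, is more positive than that at the transition state of the (methoxycarbonyl)methyl member, -0.68 e. And at the carbon that carries the carbonyl group, the charge on C2 at the transition state of the (methoxycarbonyl)methyl member, -0.34 e, and that at the transition state of the trifluoromethyl member, -0.35 e, are about the same.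

Where does each step end? Here the calculation gives a reaction energy of -54.5 kcal/mol in electronic energy between the separate, relaxed molecules of the two sides at ωB97M-V/def2-TZVP//B3LYP-D3(BJ)/def2-SVP in the gas phase for the (methoxycarbonyl)methyl member. Beside it stands a reaction energy of -55.5 kcal/mol in electronic energy between the separate, relaxed molecules of the two sides at ωB97M-V/def2-TZVP//B3LYP-D3(BJ)/def2-SVP in the gas phase for the trifluoromethyl member.

Last check, the barriers from the method behind the geometries: the barrier in electronic energy above the separated molecules at B3LYP-D3(BJ)/def2-SVP in the gas phase for the (methoxycarbonyl)methyl member, 7.8 kcal/mol, is lower than that for the trifluoromethyl member, 10.5 kcal/mol.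

Which distance at the transition state goes with the barrier in this pair?

In this pair the lower barrier in electronic energy above the separated molecules at ωB97M-V/def2-TZVP//B3LYP-D3(BJ)/def2-SVP in the gas phase goes with the shorter C2-C3 distance at the transition state.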